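Which groups sit at the reacting atoms of `CC[C:6]#[N+:5][CH2-:4].CCN(C)[C:7]#[N:9]>>CCN(C)[C:7]1=[N:9][CH2:4][N:5]=[C:6]1CC`? An ethyl group sits on C6, and C7 carries an amino nitrogen that bears one ethyl and one methyl group. C4 carries two hydrogens and nothing else beyond N5, while N9 is a terminal nitrogen with no substituent.

As drawn, from left to right, this step is a 1,3-dipolar cycloaddition of a nitrile ylide to a cyano group.

What is each molecule? The nitrile ylide `[CH2-:4][N+:5]#[C:6]CC` is a chain of three reacting atoms: C6 is joined by a triple bond to N5, which has a formal positive charge, and N5 is joined to C4, a methylene end with a formal negative charge. The partner `CCN(C)[C:7]#[N:9]` holds its cyano group in the triple bond C7-N9.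

Which bonds must form? Two bonds form: C6-C7 joins the two carbons that bear the substituents, and C4-N9 joins the methylene end to the cyano nitrogen.

What is new in the product? `CC[C:6]1=[N:5][CH2:4][N:9]=[C:7]1N(C)CC` has a five-membered ring with no formal charges. C4 is a methylene between N5 and N9, C7-N9 is a double bond, and N5 and C6 share a double bond.

Counted from the separated molecules: electronic energies, gas phase, geometries from B3LYP-D3(BJ)/def2-SVP throughout.

Between B3LYP/def2-SVP and B3LYP-D3(BJ)/def2-SVP this step's barrier moves by -6.2 kcal/mol: from 11.8 kcal/mol to 5.6 kcal/mol.

In its class the 34 steps computed alike have a median move of -6.2 kcal/mol; eight of ten are found in the span from -8.2 kcal/mol to -5.1 kcal/mol: this step lies inside that span.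

Take the barrier at B3LYP/def2-SVP of a next step computed alike and add the median of its class; the barrier at B3LYP-D3(BJ)/def2-SVP should lie within 2.0 kcal/mol of that: eight of ten or more of the counted steps lay inside.

This step's own barriers, 11.8 kcal/mol at B3LYP/def2-SVP and 5.6 kcal/mol at B3LYP-D3(BJ)/def2-SVP, differ by 6.2 kcal/mol; the class's median added gives a sum of 5.6 kcal/mol, 0.0 kcal/mol away: within the allowance.

The 34 steps counted include this step.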